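Let us put on the board what the forecaster could see, and what stayed hidden. Visible were the two drawn structures, the reactant `C[C:3](C)=[N:9][C@@H:5](O)[NH:8]C` and the product `C[C:3](C)(/[N:9]=[CH:5]/O)[NH:8]C`, the list of bonds that change, the level and the medium. Hidden was every number of the calculation.

We read the drawings ourselves. In the reactant, N8 carries a methyl group and a hydrogen and is bonded to C5, which also bears the hydroxyl group. C5 is bonded to N9, and N9 is doubly bonded to C3, the carbon with two methyl groups. In the product, N8 is bonded to C3. Between the two pictures N8-C3 forms and C5-N8 breaks. C3-N9 drops to a single bond, and C5-N9 rises to a double bond. The reacting atoms C3, N9, C5 and N8 make a ring of four atoms at the saddle point.

Now the forecast. The forecaster reasoned that a shift through a ring of four atoms is orbitally awkward and should cost a good deal of energy. It reasoned that the lone pair on N8 would make that nitrogen a competent nucleophile toward C3. The forecaster thought that the two methyl groups on C3 would add somewhat to the cost. The hydroxyl group was expected to support positive character at C5 where the bond to N8 is stretched, and that should help. The forecaster argued that the two sides are alike in kind, each with a carbon-nitrogen double bond next to a saturated carbon that bears an amine nitrogen. From that likeness it expected a central transition state, with the forming and the breaking bond stretched to equal lengths.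

Next we look at the geometry of the saddle point, where the calculation gives lengths of 1.82 Å for N8-C3 and 1.61 Å for C5-N8 at the transition state. For the electronic side of the picture we need a convention: the charges are IAO charges and the bond orders are of Wiberg's kind, in the IAO basis, at B3LYP-D3(BJ)/def2-SVP on the data set's geometries. On how far each bond has come: N8-C3 has made 57% of its change in bond order at the transition state, and C5-N8 has made 22% of its change in bond order. For the pair, the two forming and breaking bonds have made 40% of their change in bond order on average. The two bonds to N9 in the ring come out as C3-N9 with a bond order of 1.24 and C5-N9 with a bond order of 1.14.

Now the question of height, and with it a word on the energies: what follows is electronic energy at B3LYP-D3/TZVP in the gas phase wherever nothing else is named, with each barrier counted from the reactant as the data set optimised it on its own. The energies are the RGD1 data set's own, at B3LYP-D3/TZVP; the set assigned the saddle point to this reaction with a trained classifier and reports no path followed from it at a DFT level; bond orders and charges are ours, at B3LYP-D3(BJ)/def2-SVP on the data set's geometries. For the climb the calculation gives a barrier of 49.5 kcal/mol in electronic energy at B3LYP-D3/TZVP in the gas phase (above the reactant as the data set optimised it on its own). Between the two sides it gives a reaction energy of 2.8 kcal/mol in electronic energy at B3LYP-D3/TZVP in the gas phase (between the molecules of the two sides, each as the data set optimised it on its own). For the way back it gives a reverse barrier of 46.7 kcal/mol in electronic energy at B3LYP-D3/TZVP in the gas phase (above the product as the data set optimised it on its own).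

We go through the guesses one by one. On the height: the blind forecast of 40.0 kcal/mol for the barrier in electronic energy at B3LYP-D3/TZVP in the gas phase (above the reactant as the data set optimised it on its own) came out 9.5 kcal/mol too low. On the forming bond: the blind forecast of 2.05 Å for N8-C3 at the transition state came out 0.23 Å too long. On the breaking bond: the forecast of 2.05 Å for C5-N8 came out 0.44 Å too long. On where the saddle point lies: the blind forecast that the transition state would be central does not hold: this is an early transition state.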